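`C[SiH:2](C)[C:8](c1c(F)c(F)c(F)c(F)c1F)=[O:3]>>C[SiH:2](C)[O:3][C:8]c1c(F)c(F)c(F)c(F)c1F`

`C[SiH:2](C)[C:8](c1ccncc1)=[O:3]>>C[SiH:2](C)[O:3][C:8]c1ccncc1`

The two reactions shown share their class: either one, taken from left to right as drawn, is a 1,2-shift of silicon from carbon to oxygen in an acylsilane.

Both reactions share one reacting core, the atoms Si2, C8 and O3, and in both the silicon Si2 bears two methyl groups and one hydrogen. The left-hand side of each reaction is a single acylsilane molecule: C8 is a carbonyl carbon, double-bonded to O3 and single-bonded to Si2 and to an aromatic ring. The right-hand side of each reaction is again a single molecule, an isomer of the left-hand side, and C8 there carries two bonds, one to O3 and one to the ring. The right-hand side has one bond that the left-hand side lacks: Si2-O3 forms, with O3 now linking Si2 and C8. One bond is gone: Si2-C8 breaks. C8-O3 drops to a single bond. The one group changed from one member to the other is the ring. In the pentafluorophenyl member it is a six-membered carbon ring with a fluorine on each of the five positions open to one. In the 4-pyridyl member it is a pyridine ring joined through the carbon opposite its nitrogen. On each side of both reactions this group sits directly on C8, one of the atoms whose bonds change.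

The four numbers rest on the structures optimised at B3LYP-D3(BJ)/def2-SVP, on which the harmonic frequencies are computed at the same level; two reaction energies within 1.0 kcal/mol of each other are too close to call; otherwise the more negative one is named as the lower; only the kind of energy changes; level and medium stay B3LYP-D3(BJ)/def2-SVP and the gas phase; either member's reaction energy is a difference between the reactant and the product, each at its lowest located minimum: right-hand side less left-hand side; each free energy is that of ideal gases at 1 atm and 298.15 K. The pentafluorophenyl member's reaction energy in electronic energy amounts to 30.0 kcal/mol, the 4-pyridyl member's to 31.2 kcal/mol; the two differ by 1.2 kcal/mol, with the pentafluorophenyl member the lower. Taken in free energy, the reaction energy is 28.0 kcal/mol in the pentafluorophenyl member's case and 30.2 kcal/mol in the 4-pyridyl member's; the two differ by 2.2 kcal/mol, with the pentafluorophenyl member the lower. Subtracting the pentafluorophenyl member's reaction energy from the 4-pyridyl member's gives the energy of a formal exchange: the 4-pyridyl member's reaction forwards, the pentafluorophenyl member's backwards. The shifts from electronic energy to free energy are -2.0 kcal/mol (the pentafluorophenyl member) and -1.0 kcal/mol (the 4-pyridyl member); with its sign, the difference is +1.2 kcal/mol before and +2.2 kcal/mol after the change, 1.0 kcal/mol apart. In this class, where 98 pairs of 80 reactions are counted, signs aside, the median is 0.8 kcal/mol for a reaction energy's shift and 0.4 kcal/mol for a difference's change, and 0.6 kcal/mol bounds the change in eight pairs out of ten; a lower member is named in electronic energy in 47 pairs; in free energy that member stays lower in 41, gives way in none, and the call is too close in 6; this pair was itself counted. Given a further pair from this class, carry the difference in electronic energy over unchanged; eight times out of ten the difference in free energy lies within 0.6 kcal/mol of that; the lower member stays the lower in 41 of 47 pairs that can be ranked; for a single reaction energy the median shift is 0.8 kcal/mol, two times the difference's 0.4 kcal/mol or more; agreement between the two settings is counted; the accuracy of the harmonic treatment is a separate matter. Carried over unchanged, this pair's difference would be off by 1.0 kcal/mol, outside the 0.6 kcal/mol allowed; the ranking is the same both times: the pentafluorophenyl member lies lower in electronic energy and in free energy.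

How often such an estimate holds was counted on some computed cases of the class; for further cases it may hold less often.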